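What do the drawn structures show? In `CC(=O)O/[CH:7]=[CH:2]/[CH2:9][O:5][C:4](N(C)C)=[CH2:6]` the methylene carbon C6 is doubly bonded to C4, and C4 carries both a dimethylamino group and the oxygen O5. O5 is joined to the methylene C9, which leads through C2 to C7. C7 bears an acetoxy group.

Which bonds must change to reach `CC(=O)O[C@@H:7]([CH2:6][C:4](N(C)C)=[O:5])[CH:2]=[CH2:9]`? C6-C7 forms and O5-C9 breaks. C4-O5 rises to a double bond and C9-C2 rises to a double bond. C6-C4 drops to a single bond and C2-C7 drops to a single bond. The reacting atoms form a ring of six atoms at the transition state, and its shape is a boat.

How high would one put the barrier from the structures alone? The forecaster reasoned that the dimethylamino group on C4 pushes electron density toward C6, which should place the climb below that of an unsubstituted allyl vinyl ether. The acetoxy group on C7 was expected to matter little. The forecaster thought that the boat ring costs extra against a chair, and it reasoned that coiling an extended chain into that ring adds a further cost.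

What of the reaction energy? The forecaster argued that a new amide carbonyl and a new carbon-carbon single bond should outweigh the conjugation lost on the reactant side, so the step was expected to run downhill.

A convention comes before any number: energies are given in electronic energy at ωB97M-V/def2-TZVP//B3LYP-D3(BJ)/def2-SVP in the gas phase, unless something else is named, and a barrier is counted from the reactant at its lowest located minimum.

The saddle point stands at a barrier in electronic energy above the reactant at its lowest located minimum at ωB97M-V/def2-TZVP//B3LYP-D3(BJ)/def2-SVP in the gas phase that comes to 26.4 kcal/mol. The blind forecast of 28.0 kcal/mol for the barrier in electronic energy above the reactant at its lowest located minimum at ωB97M-V/def2-TZVP//B3LYP-D3(BJ)/def2-SVP in the gas phase was 1.6 kcal/mol too high, which counts as a hit.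

On the energy balance of the two sides, the blind forecast of -19.0 kcal/mol for the reaction energy in electronic energy between the separate, relaxed molecules of the two sides at ωB97M-V/def2-TZVP//B3LYP-D3(BJ)/def2-SVP in the gas phase was 16.0 kcal/mol too high.

What does the kind of energy do to this barrier? With zero-point energy, going from electronic energy to electronic energy with zero-point energy at B3LYP-D3(BJ)/def2-SVP in the gas phase lowers the barrier, counted from the reactant at its lowest located minimum, by 1.4 kcal/mol. Next in line, going from electronic energy to enthalpy at B3LYP-D3(BJ)/def2-SVP in the gas phase lowers the barrier, counted from the reactant at its lowest located minimum, by 1.8 kcal/mol. For the harmonic free energy, going from electronic energy to free energy (harmonic, 1 atm) at B3LYP-D3(BJ)/def2-SVP in the gas phase moves the barrier, counted from the reactant at its lowest located minimum, by 0.0 kcal/mol, which counts as about the same.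

With the low modes treated after Grimme, the calculation arrives at a barrier in free energy (low modes after Grimme, 1 M) above the reactant at its lowest located minimum at ωB97M-V/def2-TZVP//B3LYP-D3(BJ)/def2-SVP in the gas phase that comes to 25.9 kcal/mol. The standard state is the reference concentration or pressure at which every species is counted.

From where else can the count start? Taken from the end of the path itself, the same saddle point has a barrier in electronic energy above the minimum at the reactant end of the path at ωB97M-V/def2-TZVP//B3LYP-D3(BJ)/def2-SVP in the gas phase that comes to 23.9 kcal/mol.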